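The question is which bonds change in the step below and what barrier the step has in two calculations on one set of geometries.

In `[Cl:1][C:2][Cl:5].CC(C)(C)OC[C:9]#[CH:7]>>CC(C)(C)OC[C:9]1=[CH:7][C@:2]1([Cl:1])[Cl:5]`, two chlorine atoms, Cl1 and Cl5, sit on C2, and that carbon carries nothing else; on the other partner C7 bears one hydrogen, and C9 bears a methylene group joined through an oxygen atom to a tert-butyl group. As drawn, from left to right, this step is an addition of a singlet carbene to an alkyne (a cyclopropene forms).

One partner, `[Cl:1][C:2][Cl:5]`, is dichlorocarbene: C2 has two bonds as drawn, one to each chlorine atom. The other partner, `CC(C)(C)OC[C:9]#[CH:7]`, is a terminal alkyne and also a tert-butyl ether, with the triple bond C7-C9 at the end of the chain. The oxygen atom is not bonded to C9 itself: the methylene carbon stands between them.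

Two bonds form, C2-C7 and C2-C9. Both start from the same carbon of the carbene, so C2 goes from two bonds to four. C7-C9 drops from a triple bond to a double bond. No bond breaks as drawn, and the bonds of the methylene group, the oxygen atom and the tert-butyl group are the same on both sides.

The product, `CC(C)(C)OC[C:9]1=[CH:7][C@:2]1([Cl:1])[Cl:5]`, holds a new three-membered ring of C2, C7 and C9. In it C2 bears both chlorine atoms, C7 keeps its hydrogen, and C9 keeps the methylene group with the tert-butyl ether chain.

The geometries come from B3LYP-D3(BJ)/def2-SVP; the barriers, electronic energies in the gas phase, count from the complex of the two partners. The barriers here count from the complex to which the two molecules first bind: at B3LYP-D3(BJ)/def2-SVP it lies 6.1 kcal/mol below them, and from them the barrier would read -3.0 kcal/mol, a negative number. Keep basis-set superposition in mind: with a double-zeta basis, partners that sit close use each other's basis functions, so the complex and the saddle point both come out a few kcal/mol too low relative to the separated molecules. The barrier of this step: 3.1 kcal/mol at B3LYP-D3(BJ)/def2-SVP; 3.5 kcal/mol at B3LYP-D3(BJ)/def2-TZVP; the move, +0.4 kcal/mol. Its class, 111 steps computed alike, has a median of +0.6 kcal/mol for that change, with eight of ten from 0.0 kcal/mol to +1.1 kcal/mol: this step lies inside that span. Add the class's median to a barrier at B3LYP-D3(BJ)/def2-SVP: in eight of ten or more of these steps the sum lay within 0.6 kcal/mol of the barrier at B3LYP-D3(BJ)/def2-TZVP; on a next step of the class allow for as much. For this step the sum is 3.7 kcal/mol and the barrier at B3LYP-D3(BJ)/def2-TZVP 3.5 kcal/mol: 0.2 kcal/mol apart, within the allowance; with nothing added the two barriers lie 0.4 kcal/mol apart; this step is one of the 111 steps counted.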